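The forecaster's first thought began with the drawing of the step, `CO/[CH:6]=[CH:9]/COC/[CH:4]=[C:8](\F)[CH:1]=[CH2:5]>>CO[C@@H:6]1[CH2:5][CH:1]=[C:8](F)[C@H:4]2COC[C@H:9]21`. As drawn, from left to right, this step is an intramolecular Diels-Alder reaction.

The drawing can be read atom by atom. A four-carbon chain runs from C5 through C1 and C8 to C4, with a double bond at each of its ends and a fluorine on C8. C5 is the methylene end of that chain. A further double bond joins C6 and C9, and a methoxy group stands on C6. A tether of three atoms, a methylene, an ether oxygen and a second methylene, links C9 to C4. Two bonds form, C5-C6 and C4-C9, so each new bond joins one end of the chain to one end of the other double bond. C1-C8 rises to a double bond, while C5-C1, C8-C4 and C6-C9 each drop to a single bond. The fluorine stays on C8 and the methoxy group stays on C6. The product as drawn holds a six-membered carbocycle fused to a five-membered ring with the ether oxygen in it.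

The forecaster reasoned that so short a tether would hold C4 and C9 close. It reasoned that the five-membered ring being formed would carry C4-C9 considerably further along at the transition state than C5-C6. The forecaster argued that the methoxy group would donate electron density into the C6-C9 double bond. That donation should make C6 less eager to bond early, and C5-C6 should stay long while C4-C9 should already be well along. Then the forecaster judged the fluorine on C8 to be largely a spectator. The forecaster thought that the fluorine would withdraw mildly by induction and would do little to polarise the chain. It concluded that the two partners would be poorly matched in electron demand, and it expected a barrier with no strong acceleration. The forecaster reasoned that the help of the tether would be offset by the cost of forming the fused bicycle. Bringing the chain into its s-cis form should add to that cost. The forecaster concluded that the transition state would be roughly midway overall, and it guessed a figure for the barrier and one for each forming distance.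

The geometry of the saddle point comes first. The optimised structure has a C5-C6 distance of 2.23 Å at the transition state; the forecast of 2.55 Å for C5-C6 is 0.32 Å longer than the calculated value. On the tethered side, the calculation locates a C4-C9 distance of 2.20 Å; the forecast of 2.15 Å for C4-C9 is 0.05 Å shorter than the calculated value and counts as a hit. For comparison, the product end of the path carries a C5-C6 distance of 1.53 Å at the product end of the path and a C4-C9 distance of 1.55 Å.

How far have the bonds come at that point? By bond order is meant the Wiberg bond order in the IAO basis, by charge the IAO charge, at B3LYP-D3(BJ)/def2-SVP. Between the two forming bonds, the bond order of C5-C6 at the transition state, 0.36, and that of C4-C9, 0.37, are about the same. Along the four-carbon chain the transition state has a bond order of 1.49 for C5-C1 at the transition state, a bond order of 1.37 for C1-C8 and a bond order of 1.40 for C8-C4. The other reacting pair comes in with a bond order of 1.41 for C6-C9. C5-C6 has made 37% of its change in bond order, and C4-C9 has made 38% of its change in bond order. The two forming bonds have made 37% of their change in bond order on average. At the transition state, C4-C9 and C5-C6 are about equally far along. The two bonds are thus more nearly in step than in the blind forecast, which put C4-C9 considerably further along. For the whole step, the path runs in one stage, and along the path C4-C9 and C5-C6 change together. The calculation assigns a synchronicity of 0.98 at the transition state. The blind forecast that the transition state would be central does not hold: the transition state is early.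

The energies remain. What follows is enthalpy at ωB97X-D/def2-TZVP on geometries from B3LYP-D3(BJ)/def2-SVP in the gas phase, with each barrier counted from the minimum at the reactant end of the path, wherever nothing else is named. The step as a whole comes to a reaction energy of -35.6 kcal/mol between the minima at the two ends of the path, in enthalpy at ωB97X-D/def2-TZVP//B3LYP-D3(BJ)/def2-SVP in the gas phase. The climb to the transition state comes out as a barrier of 31.5 kcal/mol above the minimum at the reactant end of the path, in enthalpy at ωB97X-D/def2-TZVP//B3LYP-D3(BJ)/def2-SVP in the gas phase. The blind forecast of 26.0 kcal/mol for the barrier in enthalpy above the minimum at the reactant end of the path at ωB97X-D/def2-TZVP//B3LYP-D3(BJ)/def2-SVP in the gas phase lies 5.5 kcal/mol under the calculated value.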